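In `CC/[CH:8]=[N+:5](/C)[O-:7].CN(C)[C:4]#[C:3]C>>CC[C@H:8]1[N:5](C)[O:7][C:4](N(C)C)=[C:3]1C`, C8 carries an ethyl group and a hydrogen and is double-bonded to N5, which bears a methyl group and the formal positive charge, while O7 on N5 bears the formal negative charge. On the other partner, C4 of the triple bond carries a dimethylamino group and C3 carries a methyl group. Two bonds form, C8-C3 and O7-C4. C8-N5 drops to a single bond, and C3 and C4 are drawn with a double bond between them in the product. The product `CC[C@@H]1C(C)=C(N(C)C)ON1C` holds a ring of five atoms. As drawn, from left to right, this step is a 1,3-dipolar cycloaddition of a nitrone to an alkyne.

The forecaster reasoned that the dimethylamino group on C4 would push electron density onto C3 and leave C4 electron-poor. The forecaster judged that C8 would be the electrophilic end of the dipole. It expected the C8-C3 bond to run ahead of O7-C4. The forecaster thought this match would bring the frontier orbitals close in energy. It also expected an early transition state with little distortion of either partner. The forecaster concluded that this match should lower the barrier. The forecaster argued that giving up a triple bond and the nitrone pi system for two new sigma bonds should be strongly favourable. It expected the conjugated enamine unit kept in the ring to help. It expected the weak nitrogen-oxygen single bond in the ring to stand against that gain.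

For what follows, unless the sentence names something else, read every energy as electronic energy at ωB97M-V/def2-TZVP on geometries from B3LYP-D3(BJ)/def2-SVP in the gas phase and every barrier as measured from the complex of the two partners. The calculation finds a barrier that comes to 20.4 kcal/mol in electronic energy above the complex of the two partners at ωB97M-V/def2-TZVP//B3LYP-D3(BJ)/def2-SVP in the gas phase. The blind forecast of 12.0 kcal/mol for the barrier in electronic energy above the complex of the two partners at ωB97M-V/def2-TZVP//B3LYP-D3(BJ)/def2-SVP in the gas phase turned out 8.4 kcal/mol too low.

That figure is one of several for the same saddle point. Zero-point energy is the vibrational energy that a molecule keeps even in its lowest quantum state. With that term included, the step shows a barrier that comes to 20.4 kcal/mol in electronic energy with zero-point energy above the complex of the two partners at ωB97M-V/def2-TZVP//B3LYP-D3(BJ)/def2-SVP in the gas phase. Going from electronic energy to electronic energy with zero-point energy at B3LYP-D3(BJ)/def2-SVP in the gas phase moves the barrier, counted from the complex of the two partners, by 0.0 kcal/mol: the two values count as about the same. Enthalpy comes next, with a barrier that comes to 19.3 kcal/mol in enthalpy above the complex of the two partners at ωB97M-V/def2-TZVP//B3LYP-D3(BJ)/def2-SVP in the gas phase. The free energy gives a barrier that comes to 23.2 kcal/mol in free energy (harmonic, 1 atm) above the complex of the two partners at ωB97M-V/def2-TZVP//B3LYP-D3(BJ)/def2-SVP in the gas phase. Going from electronic energy to free energy (harmonic, 1 atm) at B3LYP-D3(BJ)/def2-SVP in the gas phase raises the barrier, counted from the complex of the two partners, by 2.8 kcal/mol. The treatment of the low modes gives a barrier that comes to 21.9 kcal/mol in free energy (low modes after Grimme, 1 atm) above the complex of the two partners at ωB97M-V/def2-TZVP//B3LYP-D3(BJ)/def2-SVP in the gas phase. Going from electronic energy to free energy (low modes after Grimme, 1 atm) at B3LYP-D3(BJ)/def2-SVP in the gas phase raises the barrier, counted from the complex of the two partners, by 1.5 kcal/mol. The standard state is the last choice of this kind, and here the step has a barrier that comes to 23.2 kcal/mol in free energy (harmonic, 1 M) above the complex of the two partners at ωB97M-V/def2-TZVP//B3LYP-D3(BJ)/def2-SVP in the gas phase. Its counterpart is a barrier that comes to 21.9 kcal/mol in free energy (low modes after Grimme, 1 M) above the complex of the two partners at ωB97M-V/def2-TZVP//B3LYP-D3(BJ)/def2-SVP in the gas phase.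

The method can be varied as well. Keeping the structures of the saddle point and of the minima on both sides as B3LYP-D3(BJ)/def2-SVP gave them, the barrier in electronic energy above the complex of the two partners in the gas phase is 17.6 kcal/mol at B3LYP-D3(BJ)/def2-SVP, 19.0 kcal/mol at B3LYP-D3(BJ)/def2-TZVP, 20.7 kcal/mol at M06-2X/6-311+G(d,p), 20.2 kcal/mol at ωB97X-D/def2-SVP and 20.4 kcal/mol at ωB97M-V/def2-TZVP. Against the level of the geometries, from B3LYP-D3(BJ)/def2-SVP to B3LYP-D3(BJ)/def2-TZVP//B3LYP-D3(BJ)/def2-SVP the barrier, counted from the complex of the two partners, rises by 1.4 kcal/mol; both barriers are in electronic energy in the gas phase. From B3LYP-D3(BJ)/def2-SVP to ωB97X-D/def2-SVP//B3LYP-D3(BJ)/def2-SVP the barrier, counted from the complex of the two partners, rises by 2.6 kcal/mol; both barriers are in electronic energy in the gas phase. From B3LYP-D3(BJ)/def2-SVP to M06-2X/6-311+G(d,p)//B3LYP-D3(BJ)/def2-SVP the barrier, counted from the complex of the two partners, rises by 3.1 kcal/mol; both barriers are in electronic energy in the gas phase.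

Continuum solvent enters last. At B3LYP-D3(BJ)/def2-SVP, in electronic energy, a conductor-like polarizable continuum model of acetonitrile in place of the gas phase moves the barrier, counted from the complex of the two partners, by 0.9 kcal/mol: the two values count as about the same. At B3LYP-D3(BJ)/def2-SVP, in electronic energy, the SMD (solvation model based on density) continuum model of acetonitrile in place of the gas phase raises the barrier, counted from the complex of the two partners, by 1.9 kcal/mol. At B3LYP-D3(BJ)/def2-SVP, in electronic energy, a conductor-like polarizable continuum model of toluene in place of the gas phase moves the barrier, counted from the complex of the two partners, by 0.5 kcal/mol: the two values count as about the same. At B3LYP-D3(BJ)/def2-SVP, in electronic energy, the SMD (solvation model based on density) continuum model of toluene in place of the gas phase raises the barrier, counted from the complex of the two partners, by 1.2 kcal/mol.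

The path ends with a -45.3 kcal/mol reaction energy in electronic energy between the minima at the two ends of the path at ωB97M-V/def2-TZVP//B3LYP-D3(BJ)/def2-SVP in the gas phase. The calculation also holds a -41.0 kcal/mol reaction energy in electronic energy between the minima at the two ends of the path at B3LYP-D3(BJ)/def2-SVP in the gas phase. On the reaction energy, the blind forecast of -38.0 kcal/mol for the reaction energy in electronic energy between the minima at the two ends of the path at ωB97M-V/def2-TZVP//B3LYP-D3(BJ)/def2-SVP in the gas phase turned out 7.3 kcal/mol too high.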